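Which bonds change in this step, and what does its barrier tell me about a further one?

Take it atom by atom, and read the groups on and next to the reacting atoms off the drawing: `COC(=O)[C@:9]12C[C@@H](c3nccs3)[C@H:1]([CH:3]=[CH:7]1)[O:2][C:6]2=O>>COC(=O)[C:9]1=[CH:7][CH:3]=[CH:1][C@H](c2nccs2)C1.O=[C:6]=[O:2]`.

As drawn, from left to right, this step is a retro-Diels-Alder loss of carbon dioxide from the bicyclic adduct of a 2-pyrone and an alkene.

C9 and C1 are the two bridgeheads of `COC(=O)[C@:9]12[CH:7]=[CH:3][C@H:1]([O:2][C:6]1=O)[C@H](c1nccs1)C2`. C9 carries the methyl ester group and no hydrogen, and it is bonded to C7, to C6 and to a ring methylene. C1 carries one hydrogen, and it is bonded to C3, to O2 and to the ring carbon that bears the thiazole ring, which is attached through its carbon between nitrogen and sulfur. Three two-atom bridges join the bridgeheads: C7 and C3, linked by a double bond; C6 and O2, with C6 also holding a carbonyl oxygen; and the methylene with the thiazole-bearing carbon.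

Two bonds break, C9-C6 and C1-O2. O2-C6 rises to a double bond, and C6 departs with its two oxygens as `O=C=O`. In the ring that remains, C9-C7 rises to a double bond, C3-C1 rises to a double bond, and C7-C3 drops to a single bond. The other product, `COC(=O)C1=CC=C[C@H](c2nccs2)C1`, is a six-membered carbon ring with two double bonds joined by one single bond.

All barriers rest on electronic energies from B3LYP-D3(BJ)/def2-SVP; each barrier stands above the reactant at its lowest located minimum; no structure was relaxed in a solvent model: each such model acts on the gas-phase geometries as they are.

This step's barrier stands at 30.5 kcal/mol in the gas phase and at 28.5 kcal/mol in a conductor-like polarizable continuum model of acetonitrile: the change of medium shifts the barrier by -2.0 kcal/mol.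

Across the 400 steps counted in this class, a median shift of -1.8 kcal/mol is found, and a span of -2.4 kcal/mol to -0.8 kcal/mol for eight of ten; this step is one of the counted; it lies within that span.

With a further step of the class in view, take 1.8 kcal/mol off its barrier in the gas phase to estimate the one in the conductor-like model of acetonitrile, plus or minus 1.0 kcal/mol, the farthest that the span runs from its median; the margin is on the shift alone, not on how true the continuum model is; the margin of this class is larger than half of its median shift (1.0 kcal/mol against 1.8 kcal/mol): in eight of ten counted steps the barrier shifts the same way, by -2.4 kcal/mol at one end and -0.8 kcal/mol at the other.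

With this step's own numbers the rule reads 30.5 kcal/mol less 1.8 kcal/mol, or 28.7 kcal/mol, beside 28.5 kcal/mol computed in the conductor-like model of acetonitrile, so that 0.2 kcal/mol lies between the two, inside the margin; the barrier in the gas phase, left as it is, lies 2.0 kcal/mol from the value computed in the conductor-like model of acetonitrile. B3LYP-D3(BJ)/def2-SVP puts this step's gas-phase barrier too low: on the same geometries ωB97M-V/def2-TZVP gives 37.8 kcal/mol.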